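Reading `C[C:1](C)=[O+:8][O-:9].FC(F)(F)C(C[OH:3])C(F)(F)F>>C[C:1](C)([O:8][OH:9])[O:3]CC(C(F)(F)F)C(F)(F)F`, two bonds have to form, C1-O3 and O9-H3, and one has to break, O3-H3. The step drawn here, read from left to right, is an addition of the O-H bond of a single water or alcohol molecule across a carbonyl oxide, computed in the gas phase. Partner A is `C[C:1](C)=[O+:8][O-:9]`, which bears C1, O8 and O9, and partner B is `[OH:3]CC(C(F)(F)F)C(F)(F)F`, which bears O3 and H3.

In partner A, C1 carries two methyl groups and a double bond to O8. O8 has a formal plus charge and is bonded to O9, which has a formal minus charge. In partner B, O3 is bonded to a methylene carbon, and the next carbon along bears two trifluoromethyl groups. In the product, C1-O8 drops to a single bond, C1 has four single bonds, and the former H3 stands on O9 at the end of the chain through O8.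

That drawing leaves several questions open. Does O3 reach C1 while H3 moves across to O9, or does one of these events happen on its own? Where between the two ends of the path does the saddle point lie? Which way do electrons run between the partners?

One note on the terms: the charges are IAO charges and the bond orders are of Wiberg's kind, in the IAO basis, at B3LYP-D3(BJ)/def2-SVP. Along the path the bonds change in one stage. The saddle point has C1-O3 at 2.05 Å and O9-H3 at 1.33 Å and O3-H3 at 1.14 Å at the transition state. The ends of the path have O3-H3 measuring 0.99 Å at the reactant end of the path, O9-H3 measuring 0.97 Å at the product end of the path and C1-O3 measuring 1.42 Å.

How far has each bond come? The three forming and breaking bonds have made 32% of their change in bond order on average at the transition state, and the saddle point is early. Along the path O9-H3 and O3-H3 change together, and at the transition state, O9-H3 and O3-H3 are about equally far along. The bond order of C1-O3 at the transition state, 0.31, and that of O9-H3, 0.36, are about the same. The saddle point also carries a C1-O8 bond order of 1.33 at the transition state.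

And the electrons? On the frontier orbitals, the gap from the HOMO of partner A to the LUMO of partner B at B3LYP-D3(BJ)/def2-SVP, 6.7 eV, and the gap from the HOMO of partner B to the LUMO of partner A at B3LYP-D3(BJ)/def2-SVP, 6.6 eV, are about the same. O3 carries a charge of -0.56 e on O3 at the reactant end of the path and then a charge of -0.50 e on O3 at the transition state. C1 carries a charge of 0.36 e on C1 at the reactant end of the path and then a charge of 0.41 e on C1 at the transition state.

Now the energies: here the level is ωB97M-V/def2-TZVP//B3LYP-D3(BJ)/def2-SVP in the gas phase, energies are told in electronic energy and a barrier is measured from the separated molecules, save where something else is named. How high is the barrier? The step has a -3.4 kcal/mol barrier in electronic energy above the separated molecules at ωB97M-V/def2-TZVP//B3LYP-D3(BJ)/def2-SVP in the gas phase. The same saddle point has a 10.3 kcal/mol barrier in electronic energy above the complex of the two partners at ωB97M-V/def2-TZVP//B3LYP-D3(BJ)/def2-SVP in the gas phase. The minus sign means that the saddle point lies below the separated molecules, which first bind to a complex 13.7 kcal/mol below them.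

Where does the step end? The calculation arrives at a reaction energy that comes to -43.0 kcal/mol in electronic energy between the separate, relaxed molecules of the two sides at ωB97M-V/def2-TZVP//B3LYP-D3(BJ)/def2-SVP in the gas phase.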